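Before any number is trusted, what do the drawn structures themselves say? The diene `[CH2:8]=[CH:6]/[CH:7]=[CH:4]/Cl` carries a chlorine atom on C4, one terminus of its four-carbon chain, while C8 at the other terminus is a plain methylene end. The partner `C[N:3]=[O:5]` has a methyl group on N3, and O5 bears nothing besides its double bond to N3. With labels the step is `Cl/[CH:4]=[CH:7]/[CH:6]=[CH2:8].C[N:3]=[O:5]>>C[N:3]1[C@H:4](Cl)[CH:7]=[CH:6][CH2:8][O:5]1`.

Which bonds must change? C4-N3 forms and C8-O5 forms, so a ring closes in `C[N:3]1[O:5][CH2:8][CH:6]=[CH:7][C@H:4]1Cl`. In the drawn structures C4-C7 drops to a single bond, C6-C8 drops to a single bond, N3-O5 drops to a single bond, and C7-C6 rises to a double bond. The chlorine thus ends up on the carbon next to the ring nitrogen. At the saddle point the reacting atoms form a ring of six atoms, and the approach is endo. The saddle point and the minima on both sides were optimised at B3LYP-D3(BJ)/def2-SVP in the gas phase; each other level named below is a single point on those geometries.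

What has to be fixed before an energy means anything? The convention: unless something else is named, an energy here is an electronic energy at B3LYP-D3(BJ)/def2-SVP in the gas phase, and a barrier is counted from the separated molecules.

Now the sceptic's real question. How much of a barrier belongs to the step, and how much to the level at which it is quoted? Which way does each change of level act, and by how much?

Take the same hybrid with another basis set and with its dispersion term left off: set against B3LYP-D3(BJ)/def2-SVP, B3LYP/6-31G(d)//B3LYP-D3(BJ)/def2-SVP raises the barrier, counted from the separated molecules, by 7.3 kcal/mol, both in electronic energy in the gas phase. What does the triple-zeta basis do when the rest of the name stays as it is? Here, set against B3LYP-D3(BJ)/def2-SVP, B3LYP-D3(BJ)/def2-TZVP//B3LYP-D3(BJ)/def2-SVP raises the barrier, counted from the separated molecules, by 4.3 kcal/mol, both in electronic energy in the gas phase. And what if the basis set is kept and the other name is exchanged? In that case, set against B3LYP-D3(BJ)/def2-SVP, PBE0-D3(BJ)/def2-SVP//B3LYP-D3(BJ)/def2-SVP moves the barrier, counted from the separated molecules, by 0.7 kcal/mol, which counts as about the same, both in electronic energy in the gas phase.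

How high, then, is the climb itself at each of these levels? For this one saddle point, on the geometries optimised at B3LYP-D3(BJ)/def2-SVP, the saddle point's and those of the minima on both sides, the barrier in electronic energy above the separated molecules in the gas phase comes to 4.4 kcal/mol at B3LYP-D3(BJ)/def2-SVP, 11.7 kcal/mol at B3LYP/6-31G(d), 8.6 kcal/mol at B3LYP-D3(BJ)/def2-TZVP and 3.6 kcal/mol at PBE0-D3(BJ)/def2-SVP.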